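The hydrogen member: `[CH:9]#[N+:4][CH2-:5].C1CO[CH:3]=[CH:7]C1>>C1CO[C@@H:3]2[CH:9]=[N:4][CH2:5][C@@H:7]2C1`

The methyl member: `C[C:9]#[N+:4][CH2-:5].C1CO[CH:3]=[CH:7]C1>>C[C:9]1=[N:4][CH2:5][C@@H:7]2CCCO[C@H:3]12`

Each of the two reactions drawn here, read from left to right, is a 1,3-dipolar cycloaddition of a nitrile ylide to an alkene.

The single change between the two structures is the group on C9: the hydrogen member carries a hydrogen atom there, the methyl member a methyl group. In each nitrile ylide, C9 is triple-bonded to N4, which bears a formal positive charge, and N4 is singly bonded to C5, a methylene end with a formal negative charge. The alkene partner is the same molecule in both reactions: a six-membered ring of five carbons and one oxygen, in which C3, bonded to the ring oxygen, is double-bonded to C7. Two bonds form: C9-C3 forms between the substituted end of the ylide and the oxygen-bearing alkene carbon, and C5-C7 forms between the methylene end and the other alkene carbon. No bond breaks, and C3-C7 drops to a single bond. C9, the atom that bears the changed group, is thus one of the four atoms that gain a bond. Each product is a fused bicycle: a new five-membered ring of C3, C9, N4, C5 and C7 is fused to the original six-membered ring at C3 and C7. In this new ring, N4 is doubly bonded to C9, and neither N4 nor C5 carries a formal charge.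

Which barrier is the lower is said only for gaps over 1.0 kcal/mol; both levels use one set of geometries, optimised at B3LYP-D3(BJ)/def2-SVP; all barriers here are electronic energies in the gas phase; the zero of both barriers is the separated molecules. At B3LYP-D3(BJ)/def2-SVP, the hydrogen member has a barrier of 10.6 kcal/mol and the methyl member one of 8.7 kcal/mol, a gap of 1.9 kcal/mol with the methyl member as the lower. At ωB97M-V/def2-TZVP the barrier is 13.5 kcal/mol for the hydrogen member and 12.0 kcal/mol for the methyl member: the methyl member has the lower barrier, by 1.5 kcal/mol. The hydrogen member's barrier moves by +2.9 kcal/mol from B3LYP-D3(BJ)/def2-SVP to ωB97M-V/def2-TZVP, the methyl member's by +3.3 kcal/mol; taken as the methyl member's barrier less the hydrogen member's, the gap is -1.9 kcal/mol at B3LYP-D3(BJ)/def2-SVP and -1.5 kcal/mol at ωB97M-V/def2-TZVP, a move of 0.4 kcal/mol. With 128 pairs of 130 reactions of this class counted, the same change of level moves a barrier by 2.9 kcal/mol in the median and a pair's gap by 0.2 kcal/mol, sizes without sign; eight of ten gaps move by 0.6 kcal/mol or less; taken over the 94 pairs whose gap is called at B3LYP-D3(BJ)/def2-SVP: the same order at ωB97M-V/def2-TZVP in 93, the other order in none, too close to call in 1; this pair is among those counted. Where a further pair of the class comes in, the gap at B3LYP-D3(BJ)/def2-SVP stands for the gap at ωB97M-V/def2-TZVP, give or take 0.6 kcal/mol in eight cases of ten; against a gap's 0.2 kcal/mol, a barrier's own median move is 2.9 kcal/mol: twice as much or more; how true either level is lies outside these numbers. This pair's gap moves by 0.4 kcal/mol, within the allowance of 0.6 kcal/mol; the methyl member has the lower barrier at B3LYP-D3(BJ)/def2-SVP and at ωB97M-V/def2-TZVP alike: the order holds.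

How often such an estimate holds was counted on some computed cases of the class; for further cases it may hold less often.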